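`CC(C)C[C:8]1([N+:1](=[O:2])[O-:5])CCC[CH2:4]1`

The bonds H4-O5, H4-C4 and C8-N1 are the ones to make or break in `CC(C)C[C:8]1([N+:1](=[O:2])[O-:5])CCC[CH2:4]1>>CC(C)C[C:8]1=[CH:4]CCC1.[N:1](=[O:2])[OH:5]`.

As drawn, from left to right, this step is a five-centre loss of nitrous acid from a nitroalkane.

Which of the three is new, and which are gone? H4 passes from C4 to O5, which makes H4-O5 the new bond and removes H4-C4. C8-N1 is gone as well, and the nitro group leaves C8 with both its oxygens.

What stands on the left? One molecule, built on a five-membered carbon ring. The ring atom C8 carries the nitro group through N1, carries an isobutyl group outside the ring, and bears no hydrogen. Its ring neighbour C4 is a methylene carbon, holding H4 and one further hydrogen. In the nitro group, N1 has a formal positive charge, O5 has a formal negative charge, and O2 is doubly bonded to N1.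

What stands on the right? Two molecules. In the first, C4-C8 rises to a double bond: the ring is now a cyclopentene, with the isobutyl group on C8 and one hydrogen on C4. The second is nitrous acid, drawn with no formal charges.

Reaction energies are differences between the separate, relaxed molecules of the two sides; both levels are run on one set of geometries, from B3LYP-D3(BJ)/def2-SVP; the comparison is of electronic energies in the gas phase.

This step's reaction energy is 25.3 kcal/mol at B3LYP-D3(BJ)/def2-SVP and 18.1 kcal/mol at B3LYP-D3(BJ)/def2-TZVP, a shift of -7.2 kcal/mol.

Among the 94 steps counted for this class, the median shift is -6.4 kcal/mol, with eight of ten between -7.4 kcal/mol and -5.5 kcal/mol; this step, one of those counted, lies inside that span.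

Given a further step of the class, take 6.4 kcal/mol off the value at B3LYP-D3(BJ)/def2-SVP, and the result estimates that step's reaction energy at B3LYP-D3(BJ)/def2-TZVP, with a margin of 1.0 kcal/mol (how far that span reaches from its median); the margin is on the shift between the two levels alone, not on how accurate either level is.

This step by the rule: 25.3 kcal/mol less 6.4 kcal/mol comes to 18.9 kcal/mol, against 18.1 kcal/mol at B3LYP-D3(BJ)/def2-TZVP; the difference, 0.8 kcal/mol, is inside the margin; if the 6.4 kcal/mol is left out, the gap comes to 7.2 kcal/mol.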